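Let us start from what is drawn. In `C[CH2:5][CH2:9][O:2][CH:8]=[O:7]` the carbon C5 carries a methyl group, the hydrogen H5 and the methylene carbon C9. C9 is bonded to the ester oxygen O2, O2 to the formyl carbon C8, and C8 bears the carbonyl oxygen O7. Trace H5, C5, C9, O2, C8, O7 and we have a chain of six atoms that can close on itself. On the product side stand `[CH2:9]=[CH:5]C` and `[O:2]=[CH:8][OH:7]`. So H5-C5 breaks, C9-O2 breaks, and H5-O7 forms. C5-C9 rises to a double bond. O2-C8 rises to a double bond, and C8-O7 drops to a single bond. At the transition state the reacting atoms form a ring of six.

What would one expect from the structures alone? The forecaster reasoned that the substituents should give scant help. It reasoned that the methyl group on C5 would stabilise the forming alkene only slightly. The forecaster thought that C9, being primary, could take on hardly any cationic character, so the barrier should be that of an unactivated ester elimination. For the reaction energy the forecaster argued that the new pi bond would be weaker than the sigma bonds given up, while the new bond from oxygen to hydrogen should about repay the one from carbon to hydrogen. The forecaster concluded that the step should cost energy.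

Now we need a convention: barriers are counted from the reactant at its lowest located minimum; unless something else is named they are given in electronic energy, in the gas phase, at ωB97M-V/def2-TZVP//B3LYP-D3(BJ)/def2-SVP. For this ring-shaped saddle point the calculation finds a barrier of 53.7 kcal/mol in electronic energy above the reactant at its lowest located minimum at ωB97M-V/def2-TZVP//B3LYP-D3(BJ)/def2-SVP in the gas phase. On the height of the climb, the blind forecast of 48.0 kcal/mol for the barrier in electronic energy above the reactant at its lowest located minimum at ωB97M-V/def2-TZVP//B3LYP-D3(BJ)/def2-SVP in the gas phase lies 5.7 kcal/mol under the calculated value. Next we change the starting point of the count, and we get a barrier of 53.7 kcal/mol in electronic energy above the minimum at the reactant end of the path at ωB97M-V/def2-TZVP//B3LYP-D3(BJ)/def2-SVP in the gas phase.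

We keep the geometries and change the level: the barrier in electronic energy above the reactant at its lowest located minimum in the gas phase, always with the saddle point and the minima on both sides as optimised at B3LYP-D3(BJ)/def2-SVP, comes to 49.8 kcal/mol at B3LYP-D3(BJ)/def2-SVP, 56.2 kcal/mol at M06-2X/6-311+G(d,p), 56.2 kcal/mol at M06-2X/def2-TZVP and 53.7 kcal/mol at ωB97M-V/def2-TZVP. Against the geometry's own level, going from B3LYP-D3(BJ)/def2-SVP to M06-2X/def2-TZVP//B3LYP-D3(BJ)/def2-SVP, in electronic energy in the gas phase, raises the barrier, counted from the reactant at its lowest located minimum, by 6.4 kcal/mol. With the other basis, going from B3LYP-D3(BJ)/def2-SVP to M06-2X/6-311+G(d,p)//B3LYP-D3(BJ)/def2-SVP, in electronic energy in the gas phase, raises the barrier, counted from the reactant at its lowest located minimum, by 6.5 kcal/mol.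

Then the medium. Going from the gas phase to the SMD (solvation model based on density) continuum model of acetonitrile at B3LYP-D3(BJ)/def2-SVP, in electronic energy, moves the barrier, counted from the reactant at its lowest located minimum, by 0.3 kcal/mol, which counts as about the same. Going from the gas phase to the SMD (solvation model based on density) continuum model of toluene at B3LYP-D3(BJ)/def2-SVP, in electronic energy, moves the barrier, counted from the reactant at its lowest located minimum, by 0.1 kcal/mol, which counts as about the same.

That leaves the two ends of the step, for which the computed result is a reaction energy in electronic energy between the separate, relaxed molecules of the two sides at ωB97M-V/def2-TZVP//B3LYP-D3(BJ)/def2-SVP in the gas phase that comes to 17.3 kcal/mol. The blind forecast of 13.0 kcal/mol for the reaction energy in electronic energy between the separate, relaxed molecules of the two sides at ωB97M-V/def2-TZVP//B3LYP-D3(BJ)/def2-SVP in the gas phase lies 4.3 kcal/mol under the calculated value.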